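Reacting atoms and their neighbours in `C[C:4]#[N+:7][N-:8]c1ccccc1.CO[CH:9]=[CH2:1]>>CO[C@@H:9]1[C:4](C)=[N:7][N:8](c2ccccc2)[CH2:1]1`: a methyl group sits on C4, a phenyl group on N8, a methoxy group on C9, and C1 is a bare methylene end. N7 carries no substituent and stands between C4 and N8.

The step drawn here, read from left to right, is a 1,3-dipolar cycloaddition of a nitrile imine to an alkene.

C4-C9 and N8-C1 form. C4-N7 is drawn triple on the left and double on the right, and C9-C1 drops to a single bond. The product is a five-membered ring.

The forecaster reasoned that the dipole would be the electron-poor partner and that the alkene would be the electron-rich one. It reasoned that the orbital coefficients would pair C4 with C1. The drawn pairing of C4 with C9 should then be the less favoured one, and its barrier should sit above that of the matched pairing. The forecaster argued that the dipole would be very reactive and that the phenyl on N8 should offer little hindrance. The small alkene should hinder little as well, which should keep the barrier in check. The forecaster thought that swapping the alkene pi bond and the high-energy bonding of the dipole for two new sigma bonds should release energy.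

Convention for these notes: unless the sentence names something else, read every energy as electronic energy at ωB97M-V/def2-TZVP on geometries from B3LYP-D3(BJ)/def2-SVP in the gas phase and every barrier as measured from the separated molecules.

The calculation puts the saddle point at a 9.5 kcal/mol barrier in electronic energy above the separated molecules at ωB97M-V/def2-TZVP//B3LYP-D3(BJ)/def2-SVP in the gas phase. The blind forecast of 15.0 kcal/mol for the barrier in electronic energy above the separated molecules at ωB97M-V/def2-TZVP//B3LYP-D3(BJ)/def2-SVP in the gas phase was 5.5 kcal/mol too high.

Now the kinds of energy, starting from that bare value. One step on stands a 10.2 kcal/mol barrier in electronic energy with zero-point energy above the separated molecules at ωB97M-V/def2-TZVP//B3LYP-D3(BJ)/def2-SVP in the gas phase. Next comes a 9.7 kcal/mol barrier in enthalpy above the separated molecules at ωB97M-V/def2-TZVP//B3LYP-D3(BJ)/def2-SVP in the gas phase.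

The free energy of activation is the free-energy difference between the saddle point and the starting molecules at a given temperature and standard state, the quantity that enters a rate expression.

Here the step is to a 22.9 kcal/mol barrier in free energy (harmonic, 1 atm) above the separated molecules at ωB97M-V/def2-TZVP//B3LYP-D3(BJ)/def2-SVP in the gas phase. Treating the low modes differently gives a 23.5 kcal/mol barrier in free energy (low modes after Grimme, 1 atm) above the separated molecules at ωB97M-V/def2-TZVP//B3LYP-D3(BJ)/def2-SVP in the gas phase. Changing the standard state as well gives a 21.6 kcal/mol barrier in free energy (low modes after Grimme, 1 M) above the separated molecules at ωB97M-V/def2-TZVP//B3LYP-D3(BJ)/def2-SVP in the gas phase.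

Now the levels, on unchanged geometries: one set of structures, the saddle point and the minima on both sides as optimised at B3LYP-D3(BJ)/def2-SVP, gives a barrier in electronic energy above the separated molecules in the gas phase of 5.4 kcal/mol at B3LYP-D3(BJ)/def2-SVP, 11.4 kcal/mol at M06-2X/def2-TZVP, 9.3 kcal/mol at ωB97X-D/6-311+G(d,p), 8.6 kcal/mol at ωB97X-D/def2-SVP and 9.5 kcal/mol at ωB97M-V/def2-TZVP.

Solvent comes last. Starting with toluene, the barrier, counted from the separated molecules, rises by 1.2 kcal/mol on the way from the gas phase into the SMD (solvation model based on density) continuum model of toluene, at B3LYP-D3(BJ)/def2-SVP, in electronic energy. Moving to acetonitrile, the barrier, counted from the separated molecules, rises by 2.3 kcal/mol on the way from the gas phase into the SMD (solvation model based on density) continuum model of acetonitrile, at B3LYP-D3(BJ)/def2-SVP, in electronic energy.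

Now where the step leads. The path ends with a reaction energy of -57.8 kcal/mol in electronic energy between the minima at the two ends of the path at ωB97M-V/def2-TZVP//B3LYP-D3(BJ)/def2-SVP in the gas phase. The two sides show a reaction energy of -64.2 kcal/mol in electronic energy between the separate, relaxed molecules of the two sides at ωB97M-V/def2-TZVP//B3LYP-D3(BJ)/def2-SVP in the gas phase. The blind forecast of -56.0 kcal/mol for the reaction energy in electronic energy between the separate, relaxed molecules of the two sides at ωB97M-V/def2-TZVP//B3LYP-D3(BJ)/def2-SVP in the gas phase was 8.2 kcal/mol too high.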